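In `O=[N+]([O-])[C:3](/[CH:6]=[CH:8]/CCCC[CH:2]=[CH2:7])=[CH2:4]>>O=[N+]([O-])[C:3]1=[CH:6][C@@H:8]2CCCC[C@H:2]2[CH2:7][CH2:4]1` two new bonds have to be made, C8-C2 and C4-C7. The atoms C4, C3, C6 and C8 form a chain of two conjugated double bonds, with the nitro group on C3. Four methylene groups tie C8 to C2, and C2 carries the terminal double bond to C7. Reading the two sides of the drawing, C6-C3 rises to a double bond, while C8-C6, C3-C4 and C2-C7 each drop to a single bond. The product holds two six-membered rings that share C8-C2, and the nitro group remains on C3.

As drawn, from left to right, this step is an intramolecular Diels-Alder reaction.

The saddle point and the minima on both sides were optimised at B3LYP-D3(BJ)/def2-SVP, in the gas phase. The shape of the saddle point is trans: where the two rings meet at a reacting carbon-carbon bond, the two atoms on its carbons that lie in neither ring are on opposite sides of that bond. How high is the barrier to this step, what is its reaction energy, and how far do these numbers differ from level to level?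

Unless the sentence names something else, read every energy as electronic energy at B3LYP-D3(BJ)/def2-SVP in the gas phase and every barrier as measured from the reactant at its lowest located minimum. On these optimised structures the step has a 12.4 kcal/mol barrier at B3LYP-D3(BJ)/def2-SVP in the gas phase, in electronic energy, above the reactant at its lowest located minimum. Between its two ends the calculation places a -48.9 kcal/mol reaction energy at B3LYP-D3(BJ)/def2-SVP in the gas phase, in electronic energy, between the reactant and the product, each at its lowest located minimum.

The next level keeps the name of the method and changes the basis set, as a single point. This calculation yields a 12.1 kcal/mol barrier at B3LYP-D3(BJ)/6-31G(d)//B3LYP-D3(BJ)/def2-SVP in the gas phase, in electronic energy, above the reactant at its lowest located minimum. For the two ends of the step it yields a -49.0 kcal/mol reaction energy at B3LYP-D3(BJ)/6-31G(d)//B3LYP-D3(BJ)/def2-SVP in the gas phase, in electronic energy, between the reactant and the product, each at its lowest located minimum. Set against B3LYP-D3(BJ)/def2-SVP, B3LYP-D3(BJ)/6-31G(d)//B3LYP-D3(BJ)/def2-SVP moves the barrier, counted from the reactant at its lowest located minimum, by 0.3 kcal/mol: the two values count as about the same; both barriers are in electronic energy in the gas phase.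

The last level changes both the method and the basis set, again as a single point. The step now comes out with a 17.8 kcal/mol barrier at M06-2X/def2-TZVP//B3LYP-D3(BJ)/def2-SVP in the gas phase, in electronic energy, above the reactant at its lowest located minimum. Its two ends are separated by a -48.5 kcal/mol reaction energy at M06-2X/def2-TZVP//B3LYP-D3(BJ)/def2-SVP in the gas phase, in electronic energy, between the reactant and the product, each at its lowest located minimum. Set against B3LYP-D3(BJ)/def2-SVP, M06-2X/def2-TZVP//B3LYP-D3(BJ)/def2-SVP raises the barrier, counted from the reactant at its lowest located minimum, by 5.4 kcal/mol; both barriers are in electronic energy in the gas phase.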